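Let us put on the board what the forecaster could see, and what it could not. It had the two drawn sides of the step, the list of bonds that change, and the question. It had no geometry, no energy and no bond order. The reactant is `O=[C:4]1[CH2:7][CH:3]=[C:5](c2ccc(F)cc2)[CH2:1][O:8]1`, a six-membered ring that holds an ester linkage and one carbon-carbon double bond. The fluorophenyl group sits on C5. On the product side we draw `O=[C:4]=[O:8]` and the diene `[CH2:7]=[CH:3][C:5](=[CH2:1])c1ccc(F)cc1`. Reading across the arrow, C7-C4 breaks and C1-O8 breaks. C7-C3 rises to a double bond, C5-C1 rises to a double bond, C4-O8 rises to a double bond, and C3-C5 drops to a single bond. The aryl group ends up on an inner carbon of the diene.

Now the reasoning from the structures alone. The forecaster reasoned that the ring would open at both bonds in one pericyclic event, with the two cleavages uneven. It thought that the carbon-oxygen bond was the weaker one, and that electron deficiency developing at C1 would be stabilised by the neighbouring aryl-bearing carbon. The forecaster expected that bond to be stretched beyond a normal single bond at the saddle point. The carbon-carbon bond next to the carbonyl group should, in the forecaster's view, be the longer of the two in absolute length while being less advanced in fractional terms. On the energy, the forecaster argued that the ring would have little to release, and that the gain from the very stable small product would be offset by giving up two strong single bonds. It thought that the aryl group would help somewhat by conjugating with the forming diene. The forecaster judged that the step would be about thermoneutral in enthalpy, and it reasoned that a saddle point with both bonds partly broken should be central.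

We turn to the optimised structures, and we begin with the carbon-carbon bond. The ring starts with a C7-C4 distance of 1.52 Å at the reactant end of the path, and the saddle point has a C7-C4 distance of 1.79 Å at the transition state. The forecast of 2.30 Å for C7-C4 came out 0.51 Å too long. Next we look at the bond from C1 to the ring oxygen. It starts from a C1-O8 distance of 1.43 Å at the reactant end of the path and reaches a C1-O8 distance of 2.16 Å at the transition state. For this length, the forecast of 2.05 Å for C1-O8 came out 0.11 Å too short, which counts as a hit.

How far has each bond come in electronic terms? A word on definitions comes here: the charges are IAO charges and the bond orders are of Wiberg's kind, in the IAO basis, at B3LYP-D3(BJ)/def2-SVP. In the calculation, C7-C4 has made 39% of its change in bond order at the transition state, while C1-O8 has made 68% of its change in bond order. We also note that the bond order of C7-C4 at the transition state, 0.59, is larger than that of C1-O8, 0.30. Over both bonds, the two breaking bonds have made 54% of their change in bond order on average at the transition state. On where the saddle point sits between the two sides, the blind forecast that the transition state would be central holds: this is a central transition state.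

What remains is the height of the climb. Our convention for energies: the level is ωB97M-V/def2-TZVP//B3LYP-D3(BJ)/def2-SVP in the gas phase and the energies are given in enthalpy, unless something else is named; a barrier is counted from the reactant at its lowest located minimum. Between the two sides of the arrow the computed balance is a -0.8 kcal/mol reaction energy in enthalpy between the separate, relaxed molecules of the two sides at ωB97M-V/def2-TZVP//B3LYP-D3(BJ)/def2-SVP in the gas phase. The geometry level itself yields a barrier in enthalpy above the reactant at its lowest located minimum at B3LYP-D3(BJ)/def2-SVP in the gas phase that comes to 38.5 kcal/mol. With the reference functional we obtain a barrier in enthalpy above the reactant at its lowest located minimum at ωB97M-V/def2-TZVP//B3LYP-D3(BJ)/def2-SVP in the gas phase that comes to 43.6 kcal/mol. As to the barrier, the blind forecast of 38.0 kcal/mol for the barrier in enthalpy above the reactant at its lowest located minimum at ωB97M-V/def2-TZVP//B3LYP-D3(BJ)/def2-SVP in the gas phase came out 5.6 kcal/mol too low.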